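Question: for the step `N(O)C(c1cnc(nc1)N1C[C@H]2[C@@H]([C@H]2C1)C[N:1](CCC[CH2:9][Br:4])Cc1ccc2c(cccc2)c1)=O>>[C@H]1([C@@H]2[C@H]1CN(c1ncc(cn1)C(NO)=O)C2)C[N+:1]1(Cc2ccc3ccccc3c2)CCC[CH2:9]1.[Br-:4]`, what barrier and what lengths of the two changing bonds at the transition state does the calculation give?

The forecaster could see these structures and the bonds that change, and it knew the level and the medium; it could see no number of the calculation. The step is a displacement of bromide by an amine of the same chain, which closes a ring. In the reactant, the tertiary nitrogen N1 carries a chain of four carbons that ends at C9, and C9 bears Br4. The other two groups on N1 are a naphthylmethyl group and a methylene group on a cyclopropane ring. That ring is fused to a pyrrolidine whose nitrogen bears a pyrimidine, and the pyrimidine carries a hydroxamic acid group. N1-C9 forms and C9-Br4 breaks. In the product, N1 has four bonds to carbon and a formal positive charge, and Br4 is a bromide anion. The new ring of the product has five members.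

The forecaster reasoned that two neutral centres would become a cation and a bromide ion. It argued that this charge separation should make the transition state costly and fairly late. The forecaster judged that a good leaving group, a primary carbon at C9 and the tether would lower the cost. The forecaster then guessed one value for the free energy barrier. A late transition state should have C9-Br4 strongly stretched and N1-C9 clearly longer than its final bond; the forecaster guessed a length for each.

Behind the coordinates and energies stands a neural network potential named OrbMol v2. The zero is the minimum at the start of the path, with gas-phase free energy (298 K and 1 atm, low modes after Grimme), except where stated.

For reference, the optimised structures have C9-Br4 at 1.95 Å at the reactant end and N1-C9 at 1.51 Å at the path's end. On the nitrogen side, the saddle point geometry gives N1-C9 measuring 2.04 Å at the saddle, and the guess of 2.05 Å for N1-C9 came out 0.01 Å too long. The bromine side comes next, with C9-Br4 measuring 2.46 Å at the saddle point: the forecast of 2.55 Å for C9-Br4 came out 0.09 Å too long. Wiberg bond orders come from GFN2-xTB. The same structure carries an N1-C9 bond order of 0.30 at the saddle point beside a C9-Br4 bond order of 0.58.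

The energies remain. The balance of the step is a reaction energy that comes to 11.2 kcal/mol between the minima at either end, where the products remain together as an ion pair. The question of height meets a barrier that comes to 26.6 kcal/mol, and the blind forecast of 24.0 kcal/mol for the barrier came out 2.6 kcal/mol too low. The path started from one initial conformer. The potential imitates ωB97M-V with def2-TZVPD. The uphill reaction energy belongs to the gas phase. A polar solvent stabilises the ammonium and bromide ions, and there such a ring closure runs downhill.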